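The forecaster could see the two structures, `N[C@H](CO)NO` and `N[C@H](O)CNO`, the list of bonds that change, and the method to be used. It could see no energy, no length and no bond order from the calculation.

What do the structures say? In the reactant `N[C@@H:2]([NH:3]O)[CH2:1][OH:5]` the hydroxyl oxygen O5 sits on the methylene carbon C1, and the hydroxylamino nitrogen N3 sits on the neighbouring carbon C2, which also bears an amino group. In the product the two groups have changed places. C1-O5 breaks and C2-N3 breaks, while C1-N3 forms and C2-O5 forms. The four reacting atoms make a ring of four atoms at the transition state.

How high would the barrier be? The forecaster reasoned that two migrating groups would have to bridge the two carbons in one transition state, with poor overlap, and that the climb should therefore be steep. It expected the lone pair of the amino group on C2 to ease the loosening of C2-N3, so that the barrier should stay below the worst cases of this kind of exchange. The forecaster thought that the hydroxyl group on N3 would offset that help slightly.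

What would the transition state look like? The forecaster judged reactant and product to be of similar stability, so it expected a transition state lying centrally between the two minima. It expected the breaking C2-N3 and the forming C2-O5 to be stretched to similar distances, with C2-O5 guessed the slightly shorter of the two.

Now to the energy, with the convention stated once: barriers are counted from the minimum at the reactant end of the path; unless something else is named they are given in electronic energy, in the gas phase, at M06-2X/def2-TZVP//B3LYP-D3(BJ)/def2-SVP. For the exchange the calculation gives a barrier of 94.8 kcal/mol in electronic energy above the minimum at the reactant end of the path at M06-2X/def2-TZVP//B3LYP-D3(BJ)/def2-SVP in the gas phase. On the height of the climb, the blind forecast of 52.0 kcal/mol for the barrier in electronic energy above the minimum at the reactant end of the path at M06-2X/def2-TZVP//B3LYP-D3(BJ)/def2-SVP in the gas phase lies 42.8 kcal/mol under the calculated value. The two ends of the path are separated by a reaction energy in electronic energy between the minima at the two ends of the path at M06-2X/def2-TZVP//B3LYP-D3(BJ)/def2-SVP in the gas phase that comes to -0.2 kcal/mol.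

Where do the atoms around C2 stand at the saddle point? The optimised structure has C2-N3 at 2.44 Å at the transition state, against C2-N3 at 1.46 Å at the reactant end of the path. The blind forecast of 2.12 Å for C2-N3 at the transition state is 0.32 Å shorter than the calculated value. The new bond to oxygen appears with C2-O5 at 2.12 Å, and it ends as C2-O5 at 1.41 Å at the product end of the path. For this distance, the blind forecast of 2.05 Å for C2-O5 at the transition state is 0.07 Å shorter than the calculated value and counts as a hit.

And around C1? There the computed geometry shows C1-O5 at 1.83 Å and C1-N3 at 2.07 Å. The motion across the saddle point has a single imaginary frequency of 790i cm-1; in it, C1-O5 makes up 45% of the stretching of the four forming and breaking bonds in the imaginary mode, and C1-N3 makes up 42% of the stretching of the four forming and breaking bonds in the imaginary mode.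

How far has each bond come? A word on terms: by bond order is meant the Wiberg bond order in the IAO basis, by charge the IAO charge, at B3LYP-D3(BJ)/def2-SVP. Of the breaking bonds, C2-N3 has made 85% of its change in bond order at the transition state, and C1-O5 has made 56% of its change in bond order. Of the forming bonds, C1-N3 has made 35% of its change in bond order, and C2-O5 has made 22% of its change in bond order. At C2 itself, at the transition state, C2-N3 is further along than C2-O5. The spread among the four is expressed by a synchronicity of 0.72 at the transition state.

Where on the path does the saddle point lie? On average the four forming and breaking bonds stand at 49% of their change in bond order at the transition state. As to its position, the blind forecast that the transition state would be central holds: this is a central transition state.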